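What does "the barrier" mean for this step, and how many numbers can it stand for? As drawn, the reaction is `C(CCCCCC)C(=O)C[CH:5]=[O:4].[N:10]1([C@@H](CCC1)[C:3](=O)[OH:9])[C:7]1CCCC[CH:1]=1>>C1C/[N+:10]([C@H]([C:3](=O)[O-:9])C1)=[C:7]1\CCCC[C@@H:1]1[C@H:5]([OH:4])CC(=O)CCCCCCC`. C5 is the aldehyde carbon of the substrate, doubly bonded to O4 and joined to a methylene group, which bears the ketone carbonyl. C1 and C7 are the two carbons of the double bond in the cyclohexanone proline enamine, and C7 carries N10, the ring nitrogen of the proline unit. The carboxylic acid group, with C3, O9 and H9, sits on the ring carbon next to N10. C5-C1 forms, O4-H9 forms and H9-O9 breaks. C7-C1 falls to a single bond, N10-C7 rises to a double bond and C5-O4 turns into a single bond. The product carries a positive formal charge on N10 and a negative one on O9. In kind, the step is an addition of a proline enamine to an aldehyde.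

How high is the saddle point between these two sides? Which kind of energy does that height refer to, and from which zero is it counted? Throughout, gas-phase electronic energy is meant, measured from the separate molecules, unless said otherwise. Both energies and geometries rest on a neural network potential named OrbMol v2.

This step has a barrier of 4.1 kcal/mol, in electronic energy, above the separate molecules. Next comes free energy, with its low modes treated after Grimme. That treatment counts each vibration as something between an oscillator and a free rotor, and the softer the vibration, the closer to the rotor. The barrier counted from the isolated molecules goes up by 16.0 kcal/mol as free energy (low modes treated after Grimme, at 298 K and 1 atm) is used instead of electronic energy. That places the step at a barrier of 20.1 kcal/mol, in free energy, above the separate molecules. The path started from a single starting conformer.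

From where is the barrier counted? Two reacting partners offer two zeros: the isolated molecules, or the bound pair that they form. From the complex of the two partners the electronic barrier is 13.8 kcal/mol higher than from the separate molecules. The same saddle point carries a barrier of 17.9 kcal/mol, in electronic energy, above the partners' complex. It also carries a barrier of 18.1 kcal/mol, in free energy, above the two partners' complex.

And the product? This step has a reaction energy of -1.2 kcal/mol, in electronic energy, between the two end minima (the zero here is the complex, not the isolated molecules). The potential approximates ωB97M-V/def2-TZVPD. The energy of the saddle point was lowered by three tenths of a kcal/mol, to agree with DFT on similar steps.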